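In `C[Si](C)(C)O[C:4]1=[C:5](Cl)[CH2:1][O:7][C:2](=O)[CH2:8]1>>C[Si](C)(C)O[C:4]([C:5](Cl)=[CH2:1])=[CH2:8].O=[C:2]=[O:7]`, C8-C2 breaks and C1-O7 breaks. Nothing new is made between atoms that start out apart, so the step comes down to two cuts plus a reshuffling of bond orders among the neighbouring atoms.

Walk round the reactant `C[Si](C)(C)O[C:4]1=[C:5](Cl)[CH2:1][O:7][C:2](=O)[CH2:8]1`: C4, C5, C1, O7, C2, C8, and back to C4, a six-membered ring. C4 carries the trimethylsilyloxy group and C5 carries the chlorine, and those two carbons share the one carbon-carbon double bond of the ring. C1 is a methylene bound to O7. C2 is the carbonyl carbon of the cyclic ester, joined to O7 and to the methylene C8.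

Now take the two cuts. The atoms C2 and O7 leave with the carbonyl oxygen as carbon dioxide, `O=[C:2]=[O:7]`, and O7-C2 rises to a double bond. The remainder is a chain of four carbons, C1, C5, C4, C8. In the same step C5-C1 rises to a double bond, C8-C4 rises to a double bond, and C4-C5 drops to a single bond. That gives the diene `[CH2:1]=[C:5](Cl)[C:4](=[CH2:8])O[Si](C)(C)C`, with methylene ends at C1 and C8, the chlorine still on C5 and the silyloxy group still on C4.

Quick bookkeeping: the reactant has two double bonds, the ring alkene and the carbonyl, and the products have four, two in the diene and two in carbon dioxide. Every ring atom ends up in a double bond. The silicon-oxygen and carbon-chlorine bonds just ride along. One molecule becomes two, and the ring is gone.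

So what does it cost to reach the saddle point between the ring and the two products?

Energies are electronic, at B3LYP-D3(BJ)/def2-SVP; the barrier is counted from the minimum at the reactant end of the path; each number in a solvent rests on single points at the gas-phase geometries and is set against the gas phase; 0.5 kcal/mol or less counts as about the same. The calculation gives this step a barrier of 32.5 kcal/mol in the gas phase. Acetonitrile lowers the barrier by 5.0 kcal/mol in the conductor-like model and lowers it by 4.2 kcal/mol in SMD. Toluene lowers the barrier by 2.6 kcal/mol in the conductor-like model and lowers it by 1.6 kcal/mol in SMD. Acetonitrile leaves the barrier 2.4 kcal/mol below where toluene leaves it, both in the conductor-like model. Charges are IAO charges. The labelled atoms are the ring atoms C4, C5, C1, O7, C2 and C8 as drawn: C8-C2 breaks, C1-O7 breaks, C8-C4, C5-C1 and O7-C2 each rise to a double bond, and C4-C5 drops to a single bond. At the transition state the labelled atoms bear 0.31 e more charge, signs aside, than at the reactant end of the path. Of every 100 steps computed alike whose labelled atoms bear over 0.10 e more charge, signs aside, at the transition state, acetonitrile in the conductor-like model lowers the barrier in 64, leaves it about the same in 20 and raises it in 16: this step is one of the 64 with the lower barrier; in SMD acetonitrile lowers this step's barrier.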